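`CC(C)(C)[C:1]1=[CH:8][CH2:2][CH2:9]1>>CC(C)(C)[C:1]([CH:8]=[CH2:2])=[CH2:9]`

`F[C:1]1=[CH:8][CH2:2][CH2:9]1>>F[C:1]([CH:8]=[CH2:2])=[CH2:9]`

Read from left to right, both reactions drawn here are of one class: each is an electrocyclic ring opening of a cyclobutene.

The two structures differ at a single position: the tert-butyl group on C1 of the tert-butyl member is replaced by a fluorine atom in the fluoro member. Each reactant has a four-membered ring of C1, C8, C2 and C9, in which C1 and C8 share the ring's double bond and C2 and C9 are methylene carbons. The ring opens at C2-C9, the one bond that breaks, and no bond forms between atoms that were unbonded. C2-C8 rises to a double bond, C1-C9 rises to a double bond, and C8-C1 drops to a single bond. The changed group sits on C1, an atom of the ring's double bond and the direct neighbour of C9, one end of the breaking bond. Each product is an open-chain diene that keeps the group on C1: `C=CC(=C)C(C)(C)C` from the tert-butyl member and `C=CC(=C)F` from the fluoro member.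

The numbers compared are barriers at B3LYP-D3(BJ)/def2-SVP in the gas phase; for either member a barrier is the height above the reactant at its lowest located minimum; a gap is called only where it is larger than 1.0 kcal/mol; no structure is optimised anew for the other kind of energy: geometries and harmonic frequencies are those of B3LYP-D3(BJ)/def2-SVP; a zero-point-corrected energy holds the electronic energy and the zero-point energy of the harmonic vibrations.

For the tert-butyl member the barrier in electronic energy is 36.9 kcal/mol, for the fluoro member it is 35.9 kcal/mol; the gap, 1.0 kcal/mol, is too close to call.

The tert-butyl member's barrier stands at 35.1 kcal/mol and the fluoro member's at 33.9 kcal/mol in the zero-point-corrected energy; between the two lies a gap of 1.2 kcal/mol, the fluoro member being the lower.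

The change from electronic energy to the zero-point-corrected energy moves the tert-butyl member's barrier by -1.8 kcal/mol and the fluoro member's by -2.0 kcal/mol; the gap between the two, counted as the fluoro member's barrier less the tert-butyl member's, changes from -1.0 kcal/mol to -1.2 kcal/mol, by 0.2 kcal/mol.

With 177 pairs of 120 reactions of this class counted, a single barrier moves by a median of 1.8 kcal/mol, the gap of a pair by a median of 0.1 kcal/mol, signs left aside; eight of ten gaps stay within 0.3 kcal/mol; where the gap is called in electronic energy, in 110 pairs, the order holds in the zero-point-corrected energy in 109, turns in none and is too close to call in 1; this pair is one of those counted.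

Where a further pair of the class comes in, the gap in the zero-point-corrected energy is estimated as the gap in electronic energy, plus or minus 0.3 kcal/mol in eight cases of ten; the barriers themselves move at least twice as far: 1.8 kcal/mol in the median against 0.1 kcal/mol; none of these numbers says how accurate the harmonic treatment is.

With 0.2 kcal/mol, the move of this pair's gap lies within the allowance of 0.3 kcal/mol; the order of the two is too close to call in electronic energy and called in the zero-point-corrected energy, with the fluoro member the lower.

How often such an estimate holds was counted on some computed cases of the class; for further cases it may hold less often.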